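Here is the step, and before anything else look at what sits on the atoms that react: `C[C@H](C1CCC1)[CH:6]=[O+:8][BH3-:5]>>C[C@H](C1CCC1)[CH2:6][O:8][BH2:5]`. What is on C6? One hydrogen, a double bond to O8, and a neighbouring carbon. That neighbour is a stereocentre, and it bears a methyl group and a four-membered carbon ring. What is on O8? The formal positive charge and a single bond to B5. And B5? It carries three hydrogens, H5 among them, and the formal negative charge. Now look to the right of the arrow: the former H5 stands on C6, two hydrogens remain on B5, and the formal charges are gone. So H5-C6 forms and B5-H5 breaks, while C6-O8 drops to a single bond. The step drawn here, read from left to right, is a hydride shift from boron to carbon in the Lewis adduct of a borane and a carbonyl compound.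

What can the drawing not tell you? How high is the barrier to this step, and how far does that number differ from one level to another? The saddle point and the minima on both sides were optimised at B3LYP-D3(BJ)/def2-SVP, the geometry's own level, and every other level you meet here is a single point on those geometries. The level is B3LYP-D3(BJ)/def2-SVP in the gas phase and the energies are given in electronic energy, unless something else is named; a barrier is counted from the reactant at its lowest located minimum.

Let us take the shifts before any barrier, going through the levels by name, one functional after another. With B3LYP-D3(BJ)/def2-SVP as the reference, PBE0-D3(BJ)/def2-SVP//B3LYP-D3(BJ)/def2-SVP gives a barrier, counted from the reactant at its lowest located minimum, that is 1.2 kcal/mol lower, in electronic energy in the gas phase. The next name brings a different functional and a different basis set. With B3LYP-D3(BJ)/def2-SVP as the reference, ωB97M-V/def2-TZVP//B3LYP-D3(BJ)/def2-SVP gives a barrier, counted from the reactant at its lowest located minimum, that is 1.8 kcal/mol lower, in electronic energy in the gas phase. The remaining two names share a functional and differ in basis set. With B3LYP-D3(BJ)/def2-SVP as the reference, ωB97X-D/6-311+G(d,p)//B3LYP-D3(BJ)/def2-SVP gives a barrier, counted from the reactant at its lowest located minimum, that is 1.7 kcal/mol lower, in electronic energy in the gas phase. Now the other basis set: with B3LYP-D3(BJ)/def2-SVP as the reference, ωB97X-D/def2-TZVP//B3LYP-D3(BJ)/def2-SVP gives a barrier, counted from the reactant at its lowest located minimum, that is 1.5 kcal/mol lower, in electronic energy in the gas phase.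

So how high is the step itself? The names come in the same order, with M06-2X/6-31G(d) now among them. One set of structures, the saddle point and the minima on both sides as optimised at B3LYP-D3(BJ)/def2-SVP, gives a barrier in electronic energy above the reactant at its lowest located minimum in the gas phase of 15.8 kcal/mol at B3LYP-D3(BJ)/def2-SVP, 14.7 kcal/mol at M06-2X/6-31G(d), 14.6 kcal/mol at PBE0-D3(BJ)/def2-SVP, 14.0 kcal/mol at ωB97M-V/def2-TZVP, 14.1 kcal/mol at ωB97X-D/6-311+G(d,p) and 14.3 kcal/mol at ωB97X-D/def2-TZVP.

And what of the product side of the step? Start at the geometry's own level, where the step comes with a -37.1 kcal/mol reaction energy at B3LYP-D3(BJ)/def2-SVP in the gas phase, in electronic energy, between the reactant and the product, each at its lowest located minimum. The single points begin with a -40.0 kcal/mol reaction energy at M06-2X/6-31G(d)//B3LYP-D3(BJ)/def2-SVP in the gas phase, in electronic energy, between the reactant and the product, each at its lowest located minimum and a -37.4 kcal/mol reaction energy at PBE0-D3(BJ)/def2-SVP//B3LYP-D3(BJ)/def2-SVP in the gas phase, in electronic energy, between the reactant and the product, each at its lowest located minimum. Then you have a -37.6 kcal/mol reaction energy at ωB97M-V/def2-TZVP//B3LYP-D3(BJ)/def2-SVP in the gas phase, in electronic energy, between the reactant and the product, each at its lowest located minimum. The two remaining entries are a -38.3 kcal/mol reaction energy at ωB97X-D/6-311+G(d,p)//B3LYP-D3(BJ)/def2-SVP in the gas phase, in electronic energy, between the reactant and the product, each at its lowest located minimum and a -37.8 kcal/mol reaction energy at ωB97X-D/def2-TZVP//B3LYP-D3(BJ)/def2-SVP in the gas phase, in electronic energy, between the reactant and the product, each at its lowest located minimum.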